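Which bonds have to be made and broken to turn the left side of `C[C@@H:3]1[CH:8]=[C:6](C(=O)C(F)(F)F)[CH2:9][N:2]=[N:1]1>>C/[CH:3]=[CH:8]/[C:6](C(=O)C(F)(F)F)=[CH2:9].[N:2]#[N:1]` into its right side?

As drawn, from left to right, this step is a retro-Diels-Alder loss of dinitrogen from a 3,6-dihydropyridazine to a diene.

Two bonds break: C3-N1 and C9-N2. Each joins a ring carbon to a ring nitrogen. No pair of atoms that stands apart on the left is bonded on the right.

What does each side hold? On the left stands one molecule, `C[C@@H:3]1[CH:8]=[C:6](C(=O)C(F)(F)F)[CH2:9][N:2]=[N:1]1`, a six-membered ring of C3, C8, C6, C9, N2 and N1 with two double bonds, N2-N1 and C8-C6. On the right stand two molecules, the open-chain diene `[CH2:9]=[C:6](/[CH:8]=[CH:3]/C)C(=O)C(F)(F)F` and dinitrogen, `N#N`. Read along its chain, the diene runs C9, C6, C8, C3, with a methyl group beyond C3.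

What do the drawn structures show for the ring bonds that remain? C3-C8 rises to a double bond. C6-C9 rises to a double bond. C8-C6 drops to a single bond. N2-N1, double on the left, is triple on the right.

What sits at the reacting atoms? C3 carries the methyl group and one hydrogen, and on the left it is a stereocentre. On the right, the methyl group and C6 stand trans across C3-C8. C9 is a methylene carbon, the open end of the diene. C6 bears the trifluoroacetyl group.

Everything here is at B3LYP-D3(BJ)/def2-SVP in the gas phase, the geometries and harmonic frequencies too; in this class one molecule becomes two; both reaction energies are differences between the separate, relaxed molecules of the two sides, product side less reactant side; 298.15 K, every species an ideal gas at 1 atm. The correction of this step is -15.2 kcal/mol: its reaction energy is -26.0 kcal/mol in electronic energy and -41.2 kcal/mol in free energy. One molecule ends as two, so vibration has turned into free motion: the entropy term alone comes to -12.8 kcal/mol; the remaining -2.4 kcal/mol of the correction comes from zero-point energy and thermal enthalpy. Leaving the class aside and counting all 8,144 computed steps in which one molecule becomes two, none larger than 24 non-hydrogen atoms, -15.1 kcal/mol is the median correction, and from -17.1 kcal/mol to -13.3 kcal/mol lie four in five; for a step whose class is not counted, that gives: electronic reaction energy less 15.1 kcal/mol, margin 2.0 kcal/mol. That margin comes from the steps counted, most of which lose a small molecule, and does not hold for every class: many steps that split a molecule take off about 18 kcal/mol. In this class by itself 345 steps are counted: a median correction of -14.8 kcal/mol, with four in five from -15.4 kcal/mol to -14.1 kcal/mol; this step's own correction lies inside that range. The class's rule gives a further step's reaction energy in free energy as its electronic reaction energy less 14.8 kcal/mol, give or take 0.7 kcal/mol (how far that range reaches from its median); the two margins come from how far the corrections scatter; the error of the level itself is in neither. Here the rule by the count of molecules yields -41.1 kcal/mol and the calculation -41.2 kcal/mol: a gap of 0.1 kcal/mol, inside that rule's margin of 2.0 kcal/mol. The class's rule on this step: -26.0 kcal/mol less 14.8 kcal/mol gives -40.8 kcal/mol, 0.4 kcal/mol from the computed -41.2 kcal/mol, inside the class's margin of 0.7 kcal/mol; of the two the rule by the count of molecules lands nearer. B3LYP-D3(BJ)/def2-SVP puts this step's electronic reaction energy too high: on the same geometries ωB97M-V/def2-TZVP gives -31.9 kcal/mol.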